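`CO[C:2]#[CH:4].c1ccc2c(c1)O[BH:8]O2`

Which bonds have to be made and which broken among C2, C4, B8 and H8? You read that off the drawing: `CO[C:2]#[CH:4].c1ccc2c(c1)O[BH:8]O2>>CO[C:2](=[CH2:4])[B:8]1Oc2ccccc2O1`. The step drawn here, read from left to right, is a hydroboration of an alkyne by a free monomeric borane, boron and hydrogen adding to one side over four centres.

What stands on the left? Two molecules. The alkyne, `[CH:4]#[C:2]OC`, has its triple bond between C2 and C4, with a methoxy group on C2 and a hydrogen on C4. The borane, `[BH:8]1Oc2ccccc2O1`, is built on a five-membered ring of boron, two oxygens and two adjacent carbons of a benzene ring. Its boron is B8, and B8 carries H8 and the two ring oxygens. And on the right? One molecule, `[CH2:4]=[C:2](OC)[B:8]1Oc2ccccc2O1`, an alkene with the boron ring on one of its carbons. Which bonds are new? C2-B8 forms, joining the alkyne carbon that bears the methoxy group to boron. C4-H8 forms as well, and C4 is now a methylene end, bearing the former H8 and the hydrogen it had on the left. Which bond is gone? B8-H8 breaks. What of C2-C4 itself? You see a triple bond on the left and a double bond on the right.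

Energies, geometries and harmonic frequencies alike come from B3LYP-D3(BJ)/def2-SVP, gas phase; the class is one in which two molecules become one; a reaction energy here is the product side's energy less the reactant side's, taken between the separate, relaxed molecules of the two sides. This step has an electronic reaction energy of -61.5 kcal/mol; with zero-point energy it stands at -57.8 kcal/mol: a correction of +3.7 kcal/mol. Zero-point energy is what vibrations hold even at absolute zero; two molecules end as one, so free motion has turned into further vibrations, and the product side holds more zero-point energy. Across all classes, over 22,029 computed steps in which two molecules become one (none larger than 28 non-hydrogen atoms), around a median of +4.5 kcal/mol, four in five of the corrections lie from +3.4 kcal/mol to +5.6 kcal/mol; where no class is known, add 4.5 kcal/mol to the electronic reaction energy and keep a margin of 1.1 kcal/mol. That count is mostly of cycloadditions, though, and a whole class of any kind can lie outside its margin. In this class by itself 104 steps are counted: a median correction of +4.4 kcal/mol, with four in five from +3.8 kcal/mol to +4.6 kcal/mol; the step told here stands under that range. The class's rule gives a further step's reaction energy with zero-point energy as its electronic reaction energy plus 4.4 kcal/mol, give or take 0.6 kcal/mol, that range's farthest reach from its median; the margins told here describe the correction's spread, not the reaction energy's accuracy. On this step, by the count of molecules alone, -61.5 kcal/mol plus 4.5 kcal/mol gives -57.0 kcal/mol, 0.8 kcal/mol from the computed -57.8 kcal/mol: inside the count's margin of 1.1 kcal/mol. The class's rule on this step: -61.5 kcal/mol plus 4.4 kcal/mol gives -57.1 kcal/mol, 0.7 kcal/mol from the computed -57.8 kcal/mol, outside the class's margin of 0.6 kcal/mol; the nearer estimate is the class's.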